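Two small molecules meet in `C[C:2](C)=[CH2:9].C[C:7](N)=[O:4]>>C[C@@:7]1(N)[O:4][C:2](C)(C)[CH2:9]1`. One is an alkene with two methyl groups on one end of its double bond and a plain methylene at the other end. Its partner is an amide whose carbonyl carbon carries a methyl group and an amino group. The product is a four-membered ring with one oxygen in it. Two bonds form, C7-C9 and O4-C2. In the calculation at the reactant end of the path the two partners lie side by side in one complex.

Reactant end of the path, transition state, product end: in that order, the labelled atoms' IAO charges, at B3LYP-D3(BJ)/def2-SVP, in e: C9 -0.34, -0.49, -0.30; C2 0.06, 0.26, 0.25; O4 -0.50, -0.61, -0.45; C7 0.45, 0.46, 0.34.

C9 is the methylene end of the alkene and O4 is the carbonyl oxygen of the amide; at the transition state C9 is more negative than at the reactant end of the path, by 0.15 e, and than at the product end, by 0.19 e; at the transition state O4 is more negative than at the reactant end of the path, by 0.11 e, and than at the product end, by 0.16 e. C2 is the alkene carbon that holds the two methyl groups, and among the labelled atoms C2 has become more positive by 0.20 e on the way to the transition state, more than any other.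

Again reactant end, transition state, product end of the path: the Wiberg orders (IAO basis, at B3LYP-D3(BJ)/def2-SVP) of the bonds that change: C7-C9 0.00, 0.40, 0.95; O4-C2 0.00, 0.34, 0.91; C2-C9 1.91, 1.22, 0.98; C7-O4 1.70, 1.16, 0.91.

Over the bonds that form or break (C7-C9 and O4-C2), and not over those that only change their order, the synchronicity at the transition state comes to 0.94; at 1 all of them would have gone through the same share of their change in bond order. The reacting atoms form a ring of four atoms at the saddle point, closed by the carbon-carbon contact C7-C9 on one side and by the oxygen-carbon contact O4-C2 on the other. The transition state has a single imaginary frequency of 942i cm-1; of the stretching of the two forming bonds in that mode C7-C9 makes up the largest share, 56%.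

In the drawn oxetane ring C9 sits between the two ring carbons, and O4 sits opposite it. Added up over the changing bonds that end at one atom, the Wiberg orders at the reactant end of the path, at the transition state and at the product end come to: C9 (C7-C9 and C2-C9): 1.91, 1.62, 1.93, lowest at the transition state; O4 (O4-C2 and C7-O4): 1.70, 1.50, 1.82, lowest at the transition state; C2 (O4-C2 and C2-C9): 1.91, 1.56, 1.89, lowest at the transition state. Where a labelled atom with two or more changing bonds is more negative at the transition state than at either end of the path, the sum of these bonds' orders is lowest at the transition state, by 0.10 or more against both ends, in 95 of every 100 such atoms in the steps computed for this set as this one was, neither lowest nor highest by that much in 5, and highest in 0; C9 belongs to the 95 with the lowest sum at the transition state; O4 belongs to the 95 with the lowest sum at the transition state.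

For the climb from the alkene and the amide to this four-atom ring the computation returns a barrier in electronic energy above the separated molecules at ωB97M-V/def2-TZVP//B3LYP-D3(BJ)/def2-SVP in the gas phase that comes to 55.8 kcal/mol.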